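`CC(=O)Oc1cc[c:7]([O:3]/[C:1](C(F)(F)F)=[N:2]/C)cc1`

Which bonds have to be made and broken here, between C7, O3 and N2? Read them off the reaction as drawn: `CC(=O)Oc1cc[c:7]([O:3]/[C:1](C(F)(F)F)=[N:2]/C)cc1>>CC(=O)Oc1cc[c:7]([N:2](C)[C:1](C(F)(F)F)=[O:3])cc1`. As drawn, from left to right, this step is a Chapman rearrangement.

C7-N2 forms and C7-O3 breaks. Two other bonds change their order: O3-C1 rises to a double bond, and C1-N2 drops to a single bond. All four of these bonds lie among just four atoms: C7, O3, C1 and N2.

What is the reactant, then? Take `C/[N:2]=[C:1](/[O:3][c:7]1ccc(OC(C)=O)cc1)C(F)(F)F`. At its centre stands a benzene ring of six carbon atoms, and C7 is one of them. C7 carries O3, and the ring carbon para to C7 carries the oxygen of an ester group, an acetate. That ester group has no bond among the four that change; it stays as drawn on both sides of the arrow.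

What holds O3? In the reactant it has two single bonds, one to the ring at C7 and one to C1, so it bridges the ring and the carbon of the carbon-nitrogen double bond. And what does C1 bear? It has three partners: O3, N2 through the double bond, and a trifluoromethyl group. N2 has two partners, C1 and a methyl group. None of the atoms C7, O3, C1 and N2 carries a hydrogen.

Does anything enter or leave? Count the atoms on both sides and you find the same set, so the two structures are isomers. The product is `CC(=O)Oc1cc[c:7]([N:2](C)[C:1](=[O:3])C(F)(F)F)cc1`. What is new in it is the link from the ring straight to nitrogen: N2 now bears C7, the methyl group and C1, and C1 bears O3 as a carbonyl oxygen.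

In this class one molecule passes through the saddle point; level, geometries and harmonic frequencies: B3LYP-D3(BJ)/def2-SVP; an ideal gas, 298.15 K, 1 atm; barriers count from the reactant at its lowest located minimum. The Gibbs free energy of activation is the electronic barrier plus the changes in zero-point energy and thermal enthalpy, plus the entropy term, which is minus the temperature times the change in entropy. A correction of -0.8 kcal/mol leads from 44.2 kcal/mol in electronic energy to 43.4 kcal/mol in free energy. In the 127 reactions counted for this class the median correction is -1.0 kcal/mol, four in five from -1.7 kcal/mol to -0.5 kcal/mol; here it lies inside that range. Taking 1.0 kcal/mol off the electronic barrier of each of these reactions gave the one in free energy to within 0.7 kcal/mol in at least four cases in five: the margin to keep. For this reaction the median correction gives 43.2 kcal/mol, the computed barrier 43.4 kcal/mol: a gap of 0.2 kcal/mol, inside the margin.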